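Student: How do I find out how high the barrier is and what the reaction energy is for this addition, given only the structures?

Here is the problem as it is set. The reaction is `C=[C:9]=[N:5][CH:6](C)N.N=[C:2]=[NH:3]>>[H]/N=[C:2](\[C:9](=C)/[N:5]=[C:6](\C)N)[NH2:3]`. What are the barrier and the reaction energy?

Bond orders (Wiberg, IAO basis) and IAO charges are ours, at B3LYP-D3(BJ)/def2-SVP on the geometries of the RGD1 data set. The saddle point and the energies are that set's own: electronic energies at B3LYP-D3/TZVP in the gas phase, each side as the set optimised it, each molecule on its own. The set assigned the saddle point to this reaction with a trained classifier, and it reports no path followed from it at a DFT level.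

Read the structures. In the reactant `C=[C:9]=[N:5][CH:6](C)N`, C6 carries H6, a methyl group and an amino group, and it is bonded to N5, which is doubly bonded to C9. In `N=[C:2]=[NH:3]`, C2 is doubly bonded to N3. In the product, the bond C2-C9 forms, the bond N3-H6 forms, and C6-H6 breaks. The reacting atoms C6, H6, N3, C2, C9 and N5 make a ring of six atoms at the transition state.

What would one expect from this alone? The forecaster reasoned that C9 should reach readily for C2. It thought that the amino group on C6 should ease the departure of H6. The forecaster expected costs from bringing two molecules together and from giving up the cumulated double bonds. It therefore expected a barrier somewhat under that of a plain hydrocarbon ene reaction. The forecaster pictured a carbon-carbon contact that would still be long, and it expected the hydrogen to sit roughly between C6 and N3.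

Now the geometry of the saddle point. The optimised structure has C2-C9 at 2.26 Å and N3-H6 at 1.31 Å and C6-H6 at 1.33 Å at the transition state. On the carbon-carbon distance: the forecast of 2.20 Å for C2-C9 is 0.06 Å shorter than the calculated value and counts as a hit. The forecast of 1.35 Å for N3-H6 is 0.04 Å longer than the calculated value and counts as a hit.

How far has each bond changed there? On their shares: C2-C9 has made 29% of its change in bond order, and N3-H6 has made 49% of its change in bond order. For the bond to C6, C6-H6 has made 53% of its change in bond order.

Next the height. The calculation gives a barrier above the separate reactants that comes to 39.9 kcal/mol. As for the height, the blind forecast of 28.0 kcal/mol for the barrier lies 11.9 kcal/mol under the calculated value. The product side comes with a -39.9 kcal/mol reaction energy. For the way back the data set has a 79.8 kcal/mol reverse barrier above the product.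

The answer: a barrier of 39.9 kcal/mol above the separate reactants at B3LYP-D3/TZVP; a reaction energy of -39.9 kcal/mol at B3LYP-D3/TZVP.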